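`Cl[C:2]1=[CH:6][CH:8]=[CH:4]C1.CC(=O)OC[CH:7]=[O:3]`

Six atoms make up the ring in which the bonds change: C2, C6, C8 and C4 of `Cl[C:2]1=[CH:6][CH:8]=[CH:4]C1`, and C7 and O3 of `CC(=O)OC[CH:7]=[O:3]`. Let us mark what else is on the board. C2 carries the chlorine, and C7 carries the acetoxymethyl group. The methylene carbon between C2 and C4 stands outside the six.

In each of the four drawn products, C6-C8 rises to a double bond, C2-C6 and C8-C4 each drop to a single bond, and C7-O3 drops to a single bond. The fork lies in the two new bonds. If C7 bonds to C2, O3 bonds to C4: C2-C7 and C4-O3 form, and we call these the ortho paths. If C7 bonds to C4, O3 bonds to C2: C4-C7 and C2-O3 form, and these are the meta paths. Each pair divides again by name into endo and exo, and we write down four products: endo ortho `CC(=O)OC[C@H]1O[C@H]2C=C[C@]1(Cl)C2`, exo meta `CC(=O)OC[C@@H]1O[C@@]2(Cl)C=C[C@@H]1C2`, endo meta `CC(=O)OC[C@H]1O[C@@]2(Cl)C=C[C@@H]1C2` and exo ortho `CC(=O)OC[C@H]1O[C@@H]2C=C[C@@]1(Cl)C2`.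

We have several open questions on the board. How far have the new bonds come at each transition state? How high is each barrier? Does the gap run between ortho and meta, or between endo and exo? What happens at O3?

We begin with the transition states, and we need a yardstick for them: the charges are IAO charges and the bond orders are of Wiberg's kind, in the IAO basis, at B3LYP-D3(BJ)/def2-SVP. The transition state is central in all four paths. Looking at the ortho pair, on average the two forming bonds stand at 45% of their change in bond order at the transition state of the endo ortho path, and on average the two forming bonds stand at 46% of their change in bond order at the transition state of the exo ortho path. Over on the meta pair, on average the two forming bonds stand at 43% of their change in bond order at the transition state of the endo meta path, and on average the two forming bonds stand at 43% of their change in bond order at the transition state of the exo meta path.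

Now we come to the barriers. What follows is electronic energy at ωB97M-V/def2-TZVP on geometries from B3LYP-D3(BJ)/def2-SVP in the gas phase, with each barrier counted from the separated molecules, wherever nothing else is named. Across the four paths, in rising order of the barrier in electronic energy above the separated molecules at ωB97M-V/def2-TZVP//B3LYP-D3(BJ)/def2-SVP in the gas phase: the endo ortho path, 17.2 kcal/mol, and the endo meta path, 17.3 kcal/mol, about the same; the exo meta path, 19.3 kcal/mol; the exo ortho path, 21.1 kcal/mol. Looking at the two endo paths, the barrier in electronic energy above the separated molecules at ωB97M-V/def2-TZVP//B3LYP-D3(BJ)/def2-SVP in the gas phase of the endo meta path and that of the endo ortho path lie 0.1 kcal/mol apart, which counts as about the same. The endo ortho path and the endo meta path lie too close to name a winner. Turning to the exo meta path, the barrier in electronic energy above the separated molecules at ωB97M-V/def2-TZVP//B3LYP-D3(BJ)/def2-SVP in the gas phase of the exo meta path lies 2.1 kcal/mol above that of the endo ortho path. Likewise for the exo ortho path, the barrier in electronic energy above the separated molecules at ωB97M-V/def2-TZVP//B3LYP-D3(BJ)/def2-SVP in the gas phase of the exo ortho path lies 3.9 kcal/mol above that of the endo ortho path. Over the series we have a range of 3.9 kcal/mol between the lowest and the highest value of the barrier in electronic energy above the separated molecules at ωB97M-V/def2-TZVP//B3LYP-D3(BJ)/def2-SVP in the gas phase in the series.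

What sets the four transition states apart? Let us ask how closely the two new bonds keep pace with each other. In rising order of the synchronicity at the transition state: the exo meta path, 0.71, and the endo meta path, 0.72, about the same; the endo ortho path, 0.85, and the exo ortho path, 0.86, about the same. Which bond has come further on the meta paths? At the transition state of the endo meta path, C2-O3 is less advanced than C4-C7, and C4-C7 is further along than C2-O3 at the transition state of the exo meta path.

We read the charges next, starting at the two diene carbons C2 and C4. The endo ortho path shows a charge of -0.02 e on C2 at the transition state of the endo ortho path and a charge of 0.01 e on C4. The exo ortho path shows a charge of -0.03 e on C2 at the transition state of the exo ortho path and a charge of 0.02 e on C4. The endo meta path shows a charge of -0.15 e on C4 at the transition state of the endo meta path and a charge of 0.11 e on C2. The exo meta path shows a charge of -0.14 e on C4 at the transition state of the exo meta path and a charge of 0.10 e on C2.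

Now we go to O3, which takes a new bond on each path. The endo pair shows a charge of -0.47 e on O3 at the transition state of the endo ortho path and a charge of -0.49 e on O3 at the transition state of the endo meta path. The exo pair shows a charge of -0.50 e on O3 at the transition state of the exo meta path and a charge of -0.46 e on O3 at the transition state of the exo ortho path. Does the charge on O3 at the transition state go along with the barrier?

Among the four paths, in two of the three pairs that differ in both, the lower barrier in electronic energy above the separated molecules at ωB97M-V/def2-TZVP//B3LYP-D3(BJ)/def2-SVP in the gas phase goes with the more negative charge on O3 at the transition state, in the other one with the less negative: the two do not go one way together; in two further pairs the barrier differs though that charge does not.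

Now the reaction energies. The endo ortho path comes to a reaction energy of -14.9 kcal/mol in electronic energy between the separate, relaxed molecules of the two sides at ωB97M-V/def2-TZVP//B3LYP-D3(BJ)/def2-SVP in the gas phase on the endo ortho path. Its exo partner comes to a reaction energy of -13.3 kcal/mol in electronic energy between the separate, relaxed molecules of the two sides at ωB97M-V/def2-TZVP//B3LYP-D3(BJ)/def2-SVP in the gas phase on the exo ortho path. On the meta side, the endo meta path shows a reaction energy of -15.2 kcal/mol in electronic energy between the separate, relaxed molecules of the two sides at ωB97M-V/def2-TZVP//B3LYP-D3(BJ)/def2-SVP in the gas phase on the endo meta path. Its exo partner shows a reaction energy of -14.3 kcal/mol in electronic energy between the separate, relaxed molecules of the two sides at ωB97M-V/def2-TZVP//B3LYP-D3(BJ)/def2-SVP in the gas phase on the exo meta path.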